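`CC(=O)[N-:2]/[N+:5](C)=[N:8]/C.COC[CH:4]=[CH2:7]`

N8-C4 and N2-C7 are the two bonds to make in `CC(=O)[N-:2]/[N+:5](C)=[N:8]/C.COC[CH:4]=[CH2:7]>>COC[C@H:4]1[N:8](C)[N:5](C)[N:2](C(C)=O)[CH2:7]1`. The step drawn here, read from left to right, is a 1,3-dipolar cycloaddition of an azimine to an alkene. Of the bonds already there, N8-N5 drops to a single bond and C4-C7 drops to a single bond; both atom pairs stay bonded.

Take the azimine, `C/[N:8]=[N+:5](\C)[N-:2]C(C)=O`, along its chain of three nitrogens. N2 is a terminal nitrogen with the formal negative charge, and it carries an acetyl group. N5 is the middle nitrogen, with the formal positive charge and a methyl group of its own. N8 is the other terminal nitrogen, joined to N5 by the double bond, and it carries a methyl group as well. The two ends of the chain are therefore different: acetyl on the anionic end, methyl on the neutral end.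

The alkene, `[CH2:7]=[CH:4]COC`, is a terminal one. C4 is the inner alkene carbon, with one hydrogen and a methoxymethyl group. C7 is the methylene end, with two hydrogens. The ether oxygen stands one carbon away from C4, and none of its bonds change.

The labels fix the pairing: N8, the methyl end, goes to C4, the substituted carbon, and N2, the acetyl end, goes to C7. The transition state of this step has the endo shape.

New in the product, `COC[C@@H:4]1[CH2:7][N:2](C(C)=O)[N:5](C)[N:8]1C`, is a saturated five-membered ring of three nitrogens in a row and two carbons, and the formal charges are gone. C4 now bears the methoxymethyl group, one hydrogen and N8, and it is drawn as a stereocentre. C7 is a ring methylene bound to N2. N2 keeps its acetyl group, N5 and N8 their methyl groups.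

Both barriers are electronic energies in the gas phase, counted from the separated molecules, on geometries from B3LYP-D3(BJ)/def2-SVP. Between B3LYP/def2-SVP and B3LYP-D3(BJ)/def2-SVP this step's barrier moves by -10.0 kcal/mol: from 13.4 kcal/mol to 3.4 kcal/mol. That move has a median of -10.3 kcal/mol in its class (162 steps computed alike) and runs from -11.6 kcal/mol to -8.5 kcal/mol in eight of ten: this step lies inside that span. The barrier at B3LYP/def2-SVP with the class's median added came within 1.8 kcal/mol of the barrier at B3LYP-D3(BJ)/def2-SVP in eight of ten or more of these steps: allow for as much on a next step of the class. On this step itself 13.4 kcal/mol with the median added gives 3.1 kcal/mol, 0.3 kcal/mol from the 3.4 kcal/mol at B3LYP-D3(BJ)/def2-SVP: within that allowance; with nothing added the two barriers lie 10.0 kcal/mol apart; this step is one of the 162 steps counted. On the same geometries the more reliable ωB97M-V/def2-TZVP gives this step a barrier of 12.1 kcal/mol.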